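`FC(F)[CH2:1][OH:4].Fc1cccc(C[CH:6]=[O:5])c1`

C1 carries the hydrogen H1 and the hydroxyl oxygen O4, which bears H4. A difluoromethyl group sits next to C1. The partner on the right has C6 as its aldehyde carbon, double-bonded to O5. Next to C6 stands a methylene group, which links it to a fluorophenyl ring. With labels on the reacting atoms, the step is drawn as `FC(F)[CH2:1][OH:4].Fc1cccc(C[CH:6]=[O:5])c1>>FC(F)[CH:1]=[O:4].Fc1cccc(C[CH2:6][OH:5])c1`. The step drawn here, read from left to right, is an uncatalysed transfer of two hydrogens from an alcohol to a carbonyl group. The H1-C1 and O4-H4 bonds break, while H1-C6 and H4-O5 form. C1-O4 gains double-bond character, and C6-O5 drops to a single bond.

From the structures one would expect the two transfers to be coupled in a single stage with no intermediate. The forecaster reasoned that the difluoromethyl group would destabilise the aldehyde formed at C1. The step should then run uphill, which should place the transition state late. The forecaster reasoned that proton motion between the two oxygens would be easy and that charge developing on O4 would push H1 out of C1. O4-H4 should then change before H1-C1. The forecaster argued that H1 would have to move between two carbons with no metal or acid to polarise the carbonyl, and that the fluorinated side would add to the barrier.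

The path can now be followed from the reactant end. What follows is electronic energy at B3LYP-D3(BJ)/def2-SVP in the gas phase, with each barrier counted from the complex of the two partners, wherever nothing else is named. By bond order is meant the Wiberg bond order in the IAO basis. For H1 and H4, 2% into the stretch of the path in which the bonds change, the electronic energy at B3LYP-D3(BJ)/def2-SVP in the gas phase stands at 10.7 kcal/mol above the complex of the two partners; H1-C6 is 1.92 Å long (bond order 0.05), H4-O5 is 1.60 Å long (0.12), H1-C1 is 1.11 Å long (0.89), O4-H4 is 0.98 Å long (0.75).

Where does the transition state lie? The transition state is reached at 44% of the stretch of the path in which the bonds change. As for the place of the saddle point, the blind forecast that the transition state would be late does not hold: at the transition state the four forming and breaking bonds stand, on average, at 53% of their change in bond order; under 40% counts as early and over 60% as late, so it is central; the per cent of the stretch measures something else, the place on the way. The climb comes out as a barrier of 39.3 kcal/mol in electronic energy above the complex of the two partners at ωB97M-V/def2-TZVP//B3LYP-D3(BJ)/def2-SVP in the gas phase. Beside it stands a barrier of 33.4 kcal/mol in electronic energy above the complex of the two partners at B3LYP-D3(BJ)/def2-SVP in the gas phase. The blind forecast of 38.0 kcal/mol for the barrier in electronic energy above the complex of the two partners at B3LYP-D3(BJ)/def2-SVP in the gas phase proved 4.6 kcal/mol too high.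

Do the bonds change together or one after the other? Along the path H4-O5 and H1-C6 change together. The blind forecast that the path would run in one stage holds: along the path the bonds change in one stage. On the sequence of the two breaking bonds, the forecast that O4-H4 would change before H1-C1 along the path stays open: the calculation does not settle it.

At C6 and O5, 98% into the stretch of the path in which the bonds change, the electronic energy at B3LYP-D3(BJ)/def2-SVP in the gas phase stands at 17.8 kcal/mol above the complex of the two partners; H1-C6 is 1.11 Å long (bond order 0.89), H4-O5 is 0.97 Å long (0.79), H1-C1 is 1.99 Å long (0.05), O4-H4 is 1.74 Å long (0.08). The point at 98% of that stretch is not the path's end: its energy stands 4.9 kcal/mol above the minimum at the product end of the path. The step carries a 12.9 kcal/mol reaction energy in electronic energy between the minima at the two ends of the path at B3LYP-D3(BJ)/def2-SVP in the gas phase.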